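What barrier and what transition state belong to the step in which `[CH3:9][CH:7](N)O` hands two hydrogens to `C=N[N:8]=[CH2:1]`? The forecaster pictured one concerted double hydrogen transfer across a carbon-nitrogen double bond. Partner A is `[CH3:9][CH:7](N)O`, which bears H9, H7, C7 and C9, and partner B is `C=N[N:8]=[CH2:1]`, which bears C1 and N8. As drawn, H9 is bonded to the methyl carbon C9 and H7 to C7, which also bears the amino and hydroxyl groups. H9 moves to the methylene carbon C1 and H7 moves to N8, so the reacting atoms form a ring of six atoms. In the same step C9-H9 and C7-H7 break, H9-C1 and H7-N8 form, C7-C9 rises to a double bond and C1-N8 drops to a single bond.

The forecaster argued that two strong bonds to hydrogen would have to loosen at once with little charge separation to help. It thought that the amino and hydroxyl groups would weaken C7-H7 and make H7 hydridic. It reasoned that they would also stabilise the incipient enol double bond. The forecaster judged the polarity poorly matched, since a hydridic H7 would go to the electronegative N8 and a more protic H9 would go to C1. C9-H9 was thought to be unactivated. The forecaster concluded that these effects would leave the barrier somewhat below that of the unsubstituted case. The forecaster reasoned that trading a carbon-nitrogen pi bond and a carbon-hydrogen bond for a carbon-carbon pi bond and a nitrogen-hydrogen bond should be close to thermoneutral. From that it expected a transition state near the middle of the path. The hydrogen moving to N8 should be somewhat further along than the one moving to C1, since the new bond should be shorter and the bond it comes from weaker.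

Turning to the calculation, energies are given in electronic energy at ωB97M-V/def2-TZVP//B3LYP-D3(BJ)/def2-SVP in the gas phase, unless something else is named, and a barrier is counted from the separated molecules. For the overall change, the calculation has a reaction energy of -0.2 kcal/mol in electronic energy between the separate, relaxed molecules of the two sides at ωB97M-V/def2-TZVP//B3LYP-D3(BJ)/def2-SVP in the gas phase. On the frontier orbitals, the gap from the HOMO of partner A to the LUMO of partner B at B3LYP-D3(BJ)/def2-SVP, 6.0 eV, is smaller than the gap from the HOMO of partner B to the LUMO of partner A at B3LYP-D3(BJ)/def2-SVP, 8.4 eV. What does it cost to bring the two partners into the shape of the saddle point, and what comes back from their contact? The 54.2 kcal/mol of electronic energy to distort partner A, the 14.4 kcal/mol of electronic energy to distort partner B and the electronic interaction energy of -25.2 kcal/mol between them add up to the barrier of 43.4 kcal/mol in electronic energy above the separated molecules at B3LYP-D3(BJ)/def2-SVP in the gas phase. The barrier that answers the question is a 58.8 kcal/mol barrier in electronic energy above the separated molecules at ωB97M-V/def2-TZVP//B3LYP-D3(BJ)/def2-SVP in the gas phase. The blind forecast of 45.0 kcal/mol for the barrier in electronic energy above the separated molecules at ωB97M-V/def2-TZVP//B3LYP-D3(BJ)/def2-SVP in the gas phase was 13.8 kcal/mol too low.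

Next comes the geometry of the saddle point, beginning with the two forming bonds. The optimised structure has an H9-C1 distance of 1.66 Å at the transition state. The forecast of 1.45 Å for H9-C1 was 0.21 Å too short. For the hydrogen arriving on nitrogen, the computed structure shows an H7-N8 distance of 1.14 Å. The forecast of 1.35 Å for H7-N8 was 0.21 Å too long. On the breaking side, the bond to the methyl carbon runs from a C9-H9 distance of 1.10 Å at the reactant end of the path to a C9-H9 distance of 1.22 Å at the transition state. The bond to the carbon bearing the amino and hydroxyl groups runs from a C7-H7 distance of 1.11 Å at the reactant end of the path to a C7-H7 distance of 1.51 Å at the transition state.

How far has each bond come? For this question, bond orders are Wiberg bond orders in the IAO basis and charges are IAO charges, at B3LYP-D3(BJ)/def2-SVP. In the forming pair, the bond order of H9-C1 at the transition state, 0.27, is smaller than that of H7-N8, 0.63, and in the breaking pair, the bond order of C7-H7 at the transition state, 0.27, is smaller than that of C9-H9, 0.69. The two bonds between heavy atoms of the ring show a bond order of 1.19 for C7-C9 at the transition state and a bond order of 1.29 for C1-N8. On the nitrogen side of the ring, H7-N8 has covered 74% of the way to its product bond order, and on the carbon side, H9-C1 has covered 28% of the way to its product bond order. Among the breaking bonds, C7-H7 has covered 70% of the way to its product bond order, and C9-H9 has covered 29% of the way to its product bond order. On average the four forming and breaking bonds stand at 50% of their change in bond order. As to the look of the saddle point, the blind forecast that the transition state would be central holds: this is a central transition state.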